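Note to self, azetidine case, reading straight off the drawing: `COC1C[N:1](C)[CH2:8]1>>CO[C@@H]1C[NH+:1](C)[CH-:8]1`. N1 carries a methyl group, and bonded directly to it is C8, a ring methylene that bears H8 and one further hydrogen and has the methoxy-bearing ring carbon as its other neighbour. In this step, as in every member of its class, a hydrogen-nitrogen bond forms and a carbon-hydrogen bond breaks; the members are steps that start from one molecule, all from two public data sets and recomputed here. The sorting looks at the changing bonds and at which of them share an atom, at nothing beyond in the molecule; the members hold up to 9 non-hydrogen atoms.

Now the molecules. The reactant, `COC1C[N:1](C)[CH2:8]1`, is a neutral azetidine: a saturated four-membered ring of three carbons and one nitrogen, with the methoxy group on the one ring carbon that has no bond to nitrogen. Its nitrogen is a tertiary amine centre, with three carbon neighbours, no hydrogen and no formal charge. One bond breaks and one forms, and H8 is in both: C8-H8 breaks and N1-H8 forms, in the same step. The two atoms that exchange H8 are the bonded ring neighbours noted above. The product, `CO[C@H]1[CH-:8][NH+:1](C)C1`, is new in three places. N1 now bears the former H8 and a formal positive charge, an ammonium nitrogen with four substituents. C8 now bears a single hydrogen and a formal negative charge. The methoxy-bearing carbon now has a configuration drawn. The two formal charges stand on directly bonded atoms, and the molecule carries no net charge.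

In this class one molecule passes through the saddle point; level, geometries and harmonic frequencies: B3LYP-D3(BJ)/def2-SVP; an ideal gas, 298.15 K, 1 atm; barriers count from the minimum at the reactant end of the path. The Gibbs free energy of activation is the electronic barrier plus the changes in zero-point energy and thermal enthalpy, plus the entropy term, which is minus the temperature times the change in entropy. A correction of -4.0 kcal/mol leads from this step's barrier of 76.3 kcal/mol in electronic energy to 72.3 kcal/mol in free energy. By itself the entropy term is -0.5 kcal/mol: on one molecule's way to the saddle point, translation and nearly all rotation stay as they were. 197 of this class's steps give a median correction of -3.7 kcal/mol; their middle four fifths span -4.4 kcal/mol to -3.0 kcal/mol; the step told here lies inside that range. With only the electronic barrier of a further step in hand: take off 3.7 kcal/mol, keep 0.7 kcal/mol as margin; at least four of five counted steps lay inside. Applied here the rule yields 72.6 kcal/mol, the calculation 72.3 kcal/mol; that leaves 0.3 kcal/mol, which is inside the margin.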